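Which bonds change when this diazo compound closes its ring, and what can I carry from its barrier to a further step of the same kind?

Look first at what sits on the reacting atoms in `C[C:2](/[CH:7]=[N:4]/c1cccc(C(F)(F)F)c1)=[N+:8]=[N-:3]>>C[c:2]1[cH:7][n:4](-c2cccc(C(F)(F)F)c2)[n:3][n:8]1`: C2 carries a methyl group, C7 a single hydrogen, and N4 a phenyl ring with a trifluoromethyl group at its meta position.

The step drawn here, read from left to right, is a ring closure of an alpha-diazoimine to a 1,2,3-triazole.

Now take the two molecules in turn. The reactant is an open chain. C2 is the diazo carbon, doubly bonded to N8, which bears the formal plus charge, and N8 is doubly bonded to N3, the terminal nitrogen, which bears the formal minus charge and has N8 as its one neighbour. C2 is also singly bonded to C7, and N4-C7 is the double bond of the imine. The product is a neutral triazole, a five-membered ring that runs C2, C7, N4, N3, N8 and back to C2.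

The one new bond is N4-N3, which joins the imine nitrogen to the terminal diazo nitrogen and closes the ring. Written with alternating bonds, the product has a ring in which N4-C7 and C2-N8 drop to single bonds and C7-C2 rises to a double bond. N4 now has three neighbours: C7, N3 and the phenyl ring. The formal charges on N8 and N3 are gone.

All barriers rest on electronic energies from B3LYP-D3(BJ)/def2-SVP; nothing was optimised in a solvent model: the gas-phase geometries are kept, and the energy in such a model is computed on them as they are; a barrier is counted from the minimum at the reactant end of the path. For this step the calculation gives a barrier of 6.9 kcal/mol in the gas phase and of 7.7 kcal/mol in a conductor-like polarizable continuum model of acetonitrile; the shift with the change of medium is +0.8 kcal/mol. Among the steps counted for the class, 39 in all, the median shift of the barrier is +0.8 kcal/mol; eight of ten lie between +0.7 kcal/mol and +1.0 kcal/mol; this step, itself counted, lies within that span. If a further step of this class is in question, add 0.8 kcal/mol to the value in the gas phase, and the result estimates that step's barrier in the conductor-like model of acetonitrile; the margin on that is 0.2 kcal/mol, the farthest that the span runs from its median; that margin is on the change of medium alone. Put to this step, the rule gives 6.9 kcal/mol plus 0.8 kcal/mol, or 7.7 kcal/mol: to the tenth the barrier computed in the conductor-like model of acetonitrile; the barrier in the gas phase, left as it is, lies 0.8 kcal/mol from the value computed in the conductor-like model of acetonitrile.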